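Student: How high is the barrier of this rearrangement, and how does the answer depend on the level at which I ask?

Tutor: Let us begin with the drawn structures. The reactant is `[H]/[N:5]=[CH:8]/[C:4](=C)[O:9][C:2](O)=[CH2:3]`. N5 is an imine nitrogen that carries a hydrogen and is doubly bonded to C8. C8 is attached to C4, which bears a terminal methylene group and the ether oxygen O9. On the other side of O9 stands C2, which carries a hydroxyl group and is doubly bonded to the methylene carbon C3. The product is `C=[C:4]=[CH:8][NH:5][CH2:3][C:2](O)=[O:9]`.

Now compare the two drawings. C3-N5 forms, and C4-O9 breaks. C2-C3 drops to a single bond, while C2-O9 rises to a double bond, so C2 ends as the carbon of a carboxylic acid group. C4-C8 rises to a double bond, which makes an allene out of C4 and its neighbours, and C8-N5 drops to a single bond. At the saddle point the reacting atoms N5, C8, C4, O9, C2 and C3 form a ring of six atoms.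

The saddle point and the minima on both sides of it were optimised at B3LYP-D3(BJ)/def2-SVP; every other level is a single point on those geometries. What does each level give for the barrier? What does it give for the reaction energy? And what does the dispersion term do?

A convention comes before any energy: unless something else is named, an energy here is an electronic energy at B3LYP-D3(BJ)/def2-SVP in the gas phase, and a barrier is counted from the minimum at the reactant end of the path.

For the climb to the saddle point, on the geometries optimised at B3LYP-D3(BJ)/def2-SVP, the saddle point's and those of the minima on both sides, the barrier in electronic energy above the minimum at the reactant end of the path in the gas phase comes to 39.6 kcal/mol at B3LYP-D3(BJ)/def2-SVP, 40.9 kcal/mol at B3LYP/def2-SVP, 46.4 kcal/mol at M06-2X/def2-TZVP and 45.2 kcal/mol at ωB97M-V/def2-TZVP.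

Next the energy between the two ends of the path. The geometry's own level yields a reaction energy of -14.3 kcal/mol in electronic energy between the minima at the two ends of the path at B3LYP-D3(BJ)/def2-SVP in the gas phase. Leaving out the dispersion term, we get a reaction energy of -14.5 kcal/mol in electronic energy between the minima at the two ends of the path at B3LYP/def2-SVP//B3LYP-D3(BJ)/def2-SVP in the gas phase. Then comes a reaction energy of -12.8 kcal/mol in electronic energy between the minima at the two ends of the path at M06-2X/def2-TZVP//B3LYP-D3(BJ)/def2-SVP in the gas phase. The fourth value is a reaction energy of -13.4 kcal/mol in electronic energy between the minima at the two ends of the path at ωB97M-V/def2-TZVP//B3LYP-D3(BJ)/def2-SVP in the gas phase.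

Now the shifts of the barrier. As for dispersion, at B3LYP-D3(BJ)/def2-SVP, in electronic energy, the D3(BJ) dispersion term lowers the barrier, counted from the minimum at the reactant end of the path, by 1.2 kcal/mol. Turning to the other levels, going from B3LYP-D3(BJ)/def2-SVP to M06-2X/def2-TZVP//B3LYP-D3(BJ)/def2-SVP, in electronic energy in the gas phase, raises the barrier, counted from the minimum at the reactant end of the path, by 6.7 kcal/mol. Finally, going from B3LYP-D3(BJ)/def2-SVP to ωB97M-V/def2-TZVP//B3LYP-D3(BJ)/def2-SVP, in electronic energy in the gas phase, raises the barrier, counted from the minimum at the reactant end of the path, by 5.5 kcal/mol.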